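The drawn reaction, `C[C:2](O)=[O:6].N[C:5](=O)[C:1](=O)[NH2:4]>>C[C:2](O)([OH:6])[C:5](N)=O.O=[C:1]=[NH:4]`, starts from two molecules: acetic acid, whose C2 carries a methyl group, a hydroxyl group and the doubly bonded O6, and oxamide, in which two adjacent carbonyl carbons, C1 and C5, each carry an amino group. This step is classed by the bonds that change in it: a carbon-carbon bond forms, a hydrogen-oxygen bond forms, a carbon-carbon bond breaks, a hydrogen-nitrogen bond breaks, a carbon-nitrogen single bond becomes a double bond and a carbon-oxygen double bond becomes a single bond; the other members are steps that start from two molecules, taken from a public data set and computed anew, that share this pattern. In the steps of one class the same bonds change and the same ones share an atom; the members have at most 10 non-hydrogen atoms.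

On the oxamide side, N4 is the amino nitrogen on C1, and it bears two hydrogens, one of them H4. The second amino group sits on C5, which has the acid's C2 as its incoming partner. C5 exchanges one carbon neighbour for another: C1-C5 breaks and C2-C5 forms. H4 also exchanges one neighbour for another: the N4-H4 bond breaks and the O6-H4 bond forms. In the acid, C2-O6 drops to a single bond. In the oxamide fragment, C1-N4 rises to a double bond. At the saddle point the reacting atoms form a ring of six atoms, running C2, O6, H4, N4, C1, C5. Two molecules come out of the step. One is isocyanic acid, `[NH:4]=[C:1]=O`, in which C1 is doubly bonded to its oxygen and to N4, and N4 bears one hydrogen. The other is `C[C:2](O)([OH:6])[C:5](N)=O`, new in its C2-C5 bond: C2 now bears a methyl group, two hydroxyl groups, one of them O6 with the former H4, and the carbonyl carbon C5, which carries its oxygen and its amino group.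

On geometries from B3LYP-D3(BJ)/def2-SVP throughout: electronic energies in the gas phase, with barriers from the separated molecules. From B3LYP-D3(BJ)/def2-SVP to ωB97M-V/def2-TZVP this step's barrier goes from 72.2 kcal/mol to 81.0 kcal/mol: by +8.8 kcal/mol. In its class, 98 steps computed alike, the same change comes to +10.1 kcal/mol in the median and to between +8.2 kcal/mol and +12.1 kcal/mol in eight of ten: this step lies inside that span. For a next step of this class computed alike, add the class's median to its barrier at B3LYP-D3(BJ)/def2-SVP and allow 2.0 kcal/mol either way for the barrier at ωB97M-V/def2-TZVP: eight of ten or more of the counted steps lay inside. If nothing is added, this step's barrier at B3LYP-D3(BJ)/def2-SVP is 8.8 kcal/mol off the one at ωB97M-V/def2-TZVP; the sum with the median, 82.3 kcal/mol, is 1.3 kcal/mol off, within the allowance. This step is one of the 98 steps counted.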